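`C=CC[N:9]=[N+:1]=[N-:7].CCOC[C:3]#[CH:4]>>C=CC[n:9]1[n:1][n:7][c:3](COCC)[cH:4]1`

`C=CC[N:9]=[N+:1]=[N-:7].COCC[C:3]#[CH:4]>>C=CC[n:9]1[n:1][n:7][c:3](CCOC)[cH:4]1`

Each of the two reactions drawn here, read from left to right, is a 1,3-dipolar cycloaddition of an azide to an alkyne.

In the ethoxy member and the methoxymethyl member alike, the azide is the same molecule: allyl azide, whose chain of three nitrogens runs from N9, bonded to the allyl methylene, through the central N1 to the terminal N7. The partner is in each case a terminal alkyne: C4 carries a hydrogen, and C3 carries a methylene group. Two bonds form, N9-C4 and N7-C3, and no bond breaks. C4-C3, the triple bond of the alkyne, and N1-N7 remain in the products as ring bonds. The one change lies beyond the methylene on C3, and that methylene is itself the neighbour of an atom that gains a bond. In the ethoxy member it carries the ethoxy group, with the oxygen bonded directly to it. In the methoxymethyl member it carries the methoxymethyl group, whose own methylene stands between it and the oxygen, and a methyl ends the chain. Each product holds a triazole ring of five atoms. The allyl group stands on N9, a hydrogen on C4 and the side chain of the alkyne on C3, and the allyl double bond is untouched.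

The two barriers have one kind of zero: the separated molecules; all barriers here are electronic energies in the gas phase; both levels are asked on one set of geometries, optimised at B3LYP-D3(BJ)/def2-SVP; a gap is called only where it is larger than 1.0 kcal/mol.

The barriers at B3LYP-D3(BJ)/def2-SVP are 13.0 kcal/mol for the ethoxy member and 14.5 kcal/mol for the methoxymethyl member; the ethoxy member's is the lower by 1.5 kcal/mol.

At B3LYP-D3(BJ)/def2-TZVP the barrier is 17.3 kcal/mol for the ethoxy member and 18.9 kcal/mol for the methoxymethyl member; between the two lies a gap of 1.6 kcal/mol, the ethoxy member being the lower.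

From B3LYP-D3(BJ)/def2-SVP to B3LYP-D3(BJ)/def2-TZVP the ethoxy member's barrier moves by +4.3 kcal/mol and the methoxymethyl member's by +4.4 kcal/mol; the gap, the methoxymethyl member's barrier less the ethoxy member's, goes from +1.5 kcal/mol to +1.6 kcal/mol: a move of 0.1 kcal/mol.

With 420 pairs of 327 reactions of this class counted, a gap moves by 0.3 kcal/mol in the median where a barrier moves by 3.9 kcal/mol (sizes alone), and by 0.7 kcal/mol or less in eight pairs of ten; where the gap is called at B3LYP-D3(BJ)/def2-SVP, in 226 pairs, the order holds at B3LYP-D3(BJ)/def2-TZVP in 183, turns in 1 and is too close to call in 42; the count holds this pair too.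

With a further pair of the class in view, the gap at B3LYP-D3(BJ)/def2-TZVP is estimated as the gap at B3LYP-D3(BJ)/def2-SVP, plus or minus 0.7 kcal/mol in eight cases of ten; a barrier by itself moves by 3.9 kcal/mol in the median, at least twice as far as a gap (0.3 kcal/mol); how true either level is lies outside these numbers.

The gap of this pair moves by 0.1 kcal/mol, which lies within the 0.7 kcal/mol of eight in ten; and the order stands: the lower barrier is the ethoxy member's at B3LYP-D3(BJ)/def2-SVP and at B3LYP-D3(BJ)/def2-TZVP.

How often such an estimate holds was counted on some computed cases of the class; for further cases it may hold less often.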